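`COC(=O)Oc1ccc[c:9]([O:1]/[C:4](C)=[N:7]/C)c1>>COC(=O)Oc1ccc[c:9]([N:7](C)[C:4](C)=[O:1])c1`

`COC(=O)c1ccc[c:9]([O:1]/[C:4](C)=[N:7]/C)c1>>COC(=O)c1ccc[c:9]([N:7](C)[C:4](C)=[O:1])c1`

The pair shown is made of two reactions of a single class: each time, from left to right as drawn, a Chapman rearrangement.

Same core on the left-hand side of the methoxycarbonyloxy member and the methoxycarbonyl member: a benzene ring whose carbon C9 carries O1, with O1 joined to C4 and C4 double-bonded to N7. C4 bears a methyl group, and N7 bears another. The right-hand side of each reaction is an isomer of its left-hand side, an amide: the ring carbon C9 carries N7, N7 is singly bonded to C4, and O1 is the carbonyl oxygen on C4.

Bond changes, told once for both members. The right-hand side has C9-N7, a new bond, and C9-O1 is lost. O1-C4 rises to a double bond. C4-N7 drops to a single bond.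

Now the one group that differs, a second substituent on the ring. The methoxycarbonyloxy member carries the methoxycarbonyloxy group, tied to the ring through an oxygen. The methoxycarbonyl member carries the methoxycarbonyl group, tied to the ring through its carbonyl carbon. Note its place: it stands on none of C9, O1, C4 or N7, and its ring carbon is not a neighbour of C9. One ring carbon bearing hydrogen lies between that ring carbon and C9, a meta relation. The group has this place on the left-hand side and on the right-hand side of each reaction.

What is compared throughout is the reaction energy at B3LYP-D3(BJ)/def2-SVP in the gas phase; the four numbers rest on the structures optimised at B3LYP-D3(BJ)/def2-SVP, on which the harmonic frequencies are computed at the same level; both reaction energies are defined alike: the difference between the reactant and the product, each at its lowest located minimum, with the left-hand side subtracted; two reaction energies within 1.0 kcal/mol of each other are too close to call; otherwise the more negative one is named as the lower; the conditions behind a free energy are an ideal gas at 1 atm for each molecule, and 298.15 K.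

In electronic energy, -22.1 kcal/mol is computed as the reaction energy of the methoxycarbonyloxy member, -20.6 kcal/mol as that of the methoxycarbonyl member; the difference comes to 1.5 kcal/mol, and the lower value belongs to the methoxycarbonyloxy member.

The reaction energies in free energy are -19.5 kcal/mol (the methoxycarbonyloxy member) and -19.7 kcal/mol (the methoxycarbonyl member), 0.2 kcal/mol from each other: no lower member is named.

Subtracting the methoxycarbonyloxy member's reaction energy from the methoxycarbonyl member's gives the energy of a formal exchange: the methoxycarbonyl member's reaction forwards, the methoxycarbonyloxy member's backwards.

As the kind of energy changes, the methoxycarbonyloxy member's reaction energy shifts by +2.6 kcal/mol, the methoxycarbonyl member's by +0.9 kcal/mol; the difference reads +1.5 kcal/mol in electronic energy and -0.2 kcal/mol in free energy and so changes by 1.7 kcal/mol.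

From 132 reactions of this class 178 pairs were formed and counted: one reaction energy shifts by 1.0 kcal/mol and a pair's difference by 0.5 kcal/mol (median sizes); in eight pairs out of ten the difference changes by 0.9 kcal/mol at most; ranking is possible in electronic energy for 67 pairs: in free energy the ranking comes out the same in 55, opposite in none, too close to call in 12; the pairs counted for the class include this pair.

For one more pair from the class, estimate the difference in free energy by the one in electronic energy; eight times out of ten the two lie within 0.9 kcal/mol; the lower member stays the lower in 55 of 67 pairs that can be ranked; one reaction energy alone shifts by 1.0 kcal/mol in the median, at least double the 0.5 kcal/mol of a difference; the accuracy of the harmonic treatment is not what these counts test.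

In this pair the difference changes by 1.7 kcal/mol, outside the rule's 0.9 kcal/mol; in electronic energy the lower reaction energy belongs to the methoxycarbonyloxy member; in free energy the call is too close.

How often such an estimate holds was counted on some computed cases of the class; for further cases it may hold less often.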